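Start with what sits at the reacting atoms of this reaction, `O=CC1C[CH2:7][CH2:6][NH:4]1>>[H]/[C-:6]=[NH+:4]/C(C=O)C[CH3:7]`: N4 carries one hydrogen, C6 carries two hydrogens, one of them H6, and C7 is a methylene group. The steps classed with this one are steps that start from one molecule, taken from two public data sets and computed anew; they share one pattern of bonds with it: a carbon-hydrogen bond forms, a carbon-carbon bond breaks, a carbon-hydrogen bond breaks and a carbon-nitrogen single bond becomes a double bond. Membership goes by the changing bonds and by which of them share an atom, not by what else the molecule bears; the largest member has 10 non-hydrogen atoms. What is the reactant? You are looking at `O=CC1C[CH2:7][CH2:6][NH:4]1`, a saturated five-membered ring of four carbons and one nitrogen, with a formyl group on the unlabelled ring carbon bonded to N4. One further methylene group links that carbon to C7, and C6 completes the ring between C7 and N4. Which bonds change? H6 passes from C6 to C7: C6-H6 breaks and C7-H6 forms. In the same step C6-C7 breaks, which opens the ring, and C6-N4 rises to a double bond. And what is new in `[H]/[C-:6]=[NH+:4]/C(C=O)C[CH3:7]`? You now have an open chain: C7 is the methyl end of an ethyl group on the carbon bearing the formyl group, C6 bears one hydrogen and a formal negative charge, and N4 bears one hydrogen and a formal positive charge. Gas phase, electronic energies, barriers from the minimum at the reactant end of the path; the geometries come from B3LYP-D3(BJ)/def2-SVP. This step's barrier is 78.3 kcal/mol at M06-2X/def2-TZVP and 79.4 kcal/mol at ωB97M-V/def2-TZVP: it moves by +1.1 kcal/mol. In its class, 94 steps computed alike, the same change comes to -0.3 kcal/mol in the median and to between -1.1 kcal/mol and +1.1 kcal/mol in eight of ten: this step lies at the upper edge of that span. In the median the class hardly moves, by -0.3 kcal/mol: what matters is the allowance; take the barrier at M06-2X/def2-TZVP of a next step computed alike and add the median of its class; the barrier at ωB97M-V/def2-TZVP should lie within 1.4 kcal/mol of that: of the steps counted, eight of ten or more bear that out. For this step the sum of 78.3 kcal/mol and the median is 78.0 kcal/mol; the barrier at ωB97M-V/def2-TZVP is 79.4 kcal/mol, 1.4 kcal/mol away, within the allowance; without the median the distance is 1.1 kcal/mol; on this step the median added makes the miss larger, not smaller. This step is itself among the 94 steps counted.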